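`CO[c:3]1[cH:1][cH:7]o[cH:8]1.Brc1ccc(C[CH:2]=[O:4])cc1`

A methoxy group sits on C3 of the furan ring, and C3 is bonded to C8 and C1. The ring oxygen lies between C7 and C8, each of which bears one hydrogen. The aldehyde carbon C2 carries a methylene group linked to a bromophenyl ring, and O4 is its carbonyl oxygen. The step as drawn is `CO[c:3]1[cH:1][cH:7]o[cH:8]1.Brc1ccc(C[CH:2]=[O:4])cc1>>CO[C:3]1=[CH:1][C@@H:7]2O[C@H:8]1[C@@H:2](Cc1ccc(Br)cc1)[O:4]2`.

As drawn, from left to right, this step is a hetero-Diels-Alder reaction of a diene with a heterodienophile.

Two bonds form, C8-C2 and C7-O4. C2-O4 drops to a single bond, C3-C1 rises to a double bond, and C8-C3 and C1-C7 each drop to a single bond. At the transition state the reacting atoms form a ring of six atoms, in the exo sense.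

The forecaster reasoned that the furan must give up the stabilization of its ring, and that this would raise the barrier. The methoxy group was expected to ease the climb relative to bare furan, but the forecaster thought an unactivated aldehyde would offset that gain. The forecaster reasoned that the same loss of ring stabilization would remove driving force. It thought a carbon-oxygen pi bond a less rewarding trade than a carbon-carbon pi bond. The step should then end below the separated partners.

How high is the saddle point? The level is ωB97M-V/def2-TZVP//B3LYP-D3(BJ)/def2-SVP in the gas phase, the energies are given in electronic energy and a barrier is counted from the separated molecules, unless something else is named. The calculation finds a 17.8 kcal/mol barrier above the separated molecules, in electronic energy at ωB97M-V/def2-TZVP//B3LYP-D3(BJ)/def2-SVP in the gas phase for this step. As for the climb itself, the blind forecast of 27.0 kcal/mol for the barrier in electronic energy above the separated molecules at ωB97M-V/def2-TZVP//B3LYP-D3(BJ)/def2-SVP in the gas phase turned out 9.2 kcal/mol too high.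

The same saddle point carries other numbers in other kinds of energy. The first of these is a 20.0 kcal/mol barrier above the separated molecules, in electronic energy with zero-point energy at ωB97M-V/def2-TZVP//B3LYP-D3(BJ)/def2-SVP in the gas phase. The enthalpy of activation is the difference in enthalpy between the transition state and the reactants. For this step it appears as a 19.1 kcal/mol barrier above the separated molecules, in enthalpy at ωB97M-V/def2-TZVP//B3LYP-D3(BJ)/def2-SVP in the gas phase. Free energy enters next, with a 33.9 kcal/mol barrier above the separated molecules, in free energy (harmonic, 1 atm) at ωB97M-V/def2-TZVP//B3LYP-D3(BJ)/def2-SVP in the gas phase. The treatment of the low modes brings a 34.7 kcal/mol barrier above the separated molecules, in free energy (low modes after Grimme, 1 atm) at ωB97M-V/def2-TZVP//B3LYP-D3(BJ)/def2-SVP in the gas phase. The standard state comes at the end of this series, with a 32.0 kcal/mol barrier above the separated molecules, in free energy (harmonic, 1 M) at ωB97M-V/def2-TZVP//B3LYP-D3(BJ)/def2-SVP in the gas phase.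

The geometries can also stay fixed while the method changes: the barrier in electronic energy above the separated molecules in the gas phase, always with the saddle point and the minima on both sides as optimised at B3LYP-D3(BJ)/def2-SVP, comes to 15.7 kcal/mol at B3LYP-D3(BJ)/def2-SVP, 19.4 kcal/mol at B3LYP-D3(BJ)/def2-TZVP, 12.0 kcal/mol at PBE0-D3(BJ)/def2-SVP, 16.8 kcal/mol at ωB97X-D/def2-SVP and 17.8 kcal/mol at ωB97M-V/def2-TZVP.

The barrier, counted from the separated molecules, moves by 0.2 kcal/mol on the way from the gas phase into the SMD (solvation model based on density) continuum model of acetonitrile, at B3LYP-D3(BJ)/def2-SVP, in electronic energy: the two values count as about the same.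

The path ends with a 1.6 kcal/mol reaction energy between the minima at the two ends of the path, in electronic energy at ωB97M-V/def2-TZVP//B3LYP-D3(BJ)/def2-SVP in the gas phase. The two sides have a -6.6 kcal/mol reaction energy between the separate, relaxed molecules of the two sides, in electronic energy at ωB97M-V/def2-TZVP//B3LYP-D3(BJ)/def2-SVP in the gas phase. The blind forecast of -3.0 kcal/mol for the reaction energy in electronic energy between the separate, relaxed molecules of the two sides at ωB97M-V/def2-TZVP//B3LYP-D3(BJ)/def2-SVP in the gas phase turned out 3.6 kcal/mol too high.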